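How far can one get with this step from the structures alone, before any calculation is consulted?

Let us take it slowly, and begin with a forecaster who saw the structures, the bonds that change, the level, the medium and what was asked. What it could not see was any energy, any distance or any charge from the calculation. Here is the step it looked at: `C/[N:4]=[N+:3](\C)[N-:8]C(=O)C(F)(F)F.CCO[C:5]#[CH:9]>>CCO[C:5]1=[CH:9][N:4](C)[N:3](C)[N:8]1C(=O)C(F)(F)F`. The step drawn here, read from left to right, is a 1,3-dipolar cycloaddition of an azimine to an alkyne. Partner A is `C/[N:4]=[N+:3](\C)[N-:8]C(=O)C(F)(F)F`, which bears N3, N4 and N8, and partner B is `[CH:9]#[C:5]OCC`, which bears C5 and C9.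

Read the drawing atom by atom. Partner A is a chain of three nitrogens. N4 is joined to N3 by a double bond, N3 carries the formal positive charge, and N8 carries the formal negative charge. N3 and N4 each bear a methyl group, and N8 bears the trifluoroacetyl group. Partner B has a triple bond between C5 and C9, where C5 bears the ethoxy group and C9 bears a hydrogen. Two bonds form, N4-C9 and N8-C5, and a ring of five atoms closes through N3, N4, C9, C5 and N8. In the product, C5-C9 is drawn as a double bond and N4-N3 drops to a single bond.

Now the forecaster's line of thought. The forecaster reasoned that the ethoxy oxygen would push density onto C9. To the forecaster, C9 would be the nucleophilic end of partner B and C5 the electrophilic end. The forecaster assumed that the trifluoroacetyl group would drain negative charge from N8 into the carbonyl. It judged that N8 would be a weak nucleophile, and it pictured N4 as the electrophilic end of partner A. The forecaster concluded that C9 reaching for N4 would be the main interaction. It expected a short N4-C9 distance at the transition state and a long N8-C5 distance. The forecaster judged the two partners a well-matched pair, and it expected the step to release a great deal of energy. It inferred a barrier from that match, and it pictured an early transition state.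

Let us turn to the calculation and start with the geometry. The saddle point has a single imaginary frequency of 348i cm-1, and the path has a single stage. Its first distance to look at is an N4-C9 distance of 2.07 Å at the transition state. The forecast of 2.10 Å for N4-C9 is 0.03 Å longer than the calculated value and counts as a hit. Across the forming ring stands an N8-C5 distance of 2.40 Å. The forecast of 2.40 Å for N8-C5 is exactly the calculated value and counts as a hit. For scale, the path goes on to an N4-C9 distance of 1.41 Å at the product end of the path and an N8-C5 distance of 1.45 Å.

Distances need a companion, and that calls for a definition: the bond orders are of Wiberg's kind, in the IAO basis and the charges are IAO charges, at B3LYP-D3(BJ)/def2-SVP. The forming bonds show a bond order of 0.37 for N4-C9 at the transition state and a bond order of 0.20 for N8-C5. Inside the two partners, the optimised structure has a bond order of 1.35 for N4-N3, a bond order of 2.35 for C9-C5 and a bond order of 1.20 for N3-N8. Expressed as progress, N4-C9 stands at 34% of its change in bond order, and N8-C5 stands at 21% of its change in bond order. The two forming bonds have made 28% of their change in bond order on average. The calculation also reports a synchronicity of 0.76 at the transition state. Regarding the place of the saddle point along the path, the blind forecast that the transition state would be early holds: this is an early transition state.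

What about charge moving between the molecules? Partner B has given up 0.08 e of charge at the transition state, and partner A has taken up 0.08 e of charge at the transition state. Atom by atom, N4 carries -0.25 e on N4 at the reactant end of the path and -0.16 e on N4 at the transition state.

That leaves the energies. The level is ωB97M-V/def2-TZVP//B3LYP-D3(BJ)/def2-SVP in the gas phase and the energies are given in electronic energy with zero-point energy, unless something else is named; a barrier is counted from the complex of the two partners. Partner B brings the HOMO of partner B at -6.5 eV at B3LYP-D3(BJ)/def2-SVP and the LUMO of partner B at 1.4 eV at B3LYP-D3(BJ)/def2-SVP. Partner A brings the HOMO of partner A at -7.0 eV at B3LYP-D3(BJ)/def2-SVP and the LUMO of partner A at -2.3 eV at B3LYP-D3(BJ)/def2-SVP. Pairing these orbitals across the two molecules, the gap from the HOMO of partner B to the LUMO of partner A at B3LYP-D3(BJ)/def2-SVP, 4.2 eV, is smaller than the gap from the HOMO of partner A to the LUMO of partner B at B3LYP-D3(BJ)/def2-SVP, 8.4 eV. For the step as a whole, the calculation assigns a reaction energy of -46.5 kcal/mol in electronic energy with zero-point energy between the minima at the two ends of the path at ωB97M-V/def2-TZVP//B3LYP-D3(BJ)/def2-SVP in the gas phase. How high is the climb to the saddle point? Keeping the structures of the saddle point and of the minima on both sides as B3LYP-D3(BJ)/def2-SVP gave them, the barrier in electronic energy with zero-point energy above the complex of the two partners in the gas phase is 15.6 kcal/mol at B3LYP-D3(BJ)/def2-SVP, 17.2 kcal/mol at B3LYP/6-31G(d), 14.9 kcal/mol at B3LYP-D3(BJ)/6-31G(d), 21.8 kcal/mol at ωB97X-D/def2-TZVP and 20.7 kcal/mol at ωB97M-V/def2-TZVP. The blind forecast of 13.0 kcal/mol for the barrier in electronic energy with zero-point energy above the complex of the two partners at ωB97M-V/def2-TZVP//B3LYP-D3(BJ)/def2-SVP in the gas phase lies 7.7 kcal/mol under the calculated value.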